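Question: for the rearrangement `C/[C:8](=[C:2](\[O-:5])[CH2:9]N)[NH+:3]=[CH2:1]>>C[C:8](=[C:2]=[O:5])[NH:3][CH2:1][CH2:9]N`, follow the carbon shift along its computed path and state where the transition state lies and how high the barrier is.

Answer. Two bonds carry the event: C1-C9 forms and C9-C2 breaks. In the reactant `C/[C:8](=[C:2](\[O-:5])[CH2:9]N)[NH+:3]=[CH2:1]` the methylene carbon C9, which bears the amino group, is attached to C2. C2 carries the negatively charged oxygen O5 and is drawn with a double bond to C8. C8 holds a methyl group and the positively charged nitrogen N3, and N3 is drawn with a double bond to the terminal methylene carbon C1. In the product `C[C:8](=[C:2]=[O:5])[NH:3][CH2:1][CH2:9]N` C9 has left C2 and is attached to C1. The bond C1-N3 drops to a single bond, and N3 is neutral. The bond C2-O5 rises to a double bond, so that C2 is doubly bonded on both sides and both formal charges are gone. The migrating group is therefore the aminomethyl unit, and it travels from one end of the chain C2, C8, N3, C1 to the other.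

Three things are open. Does the shift go through in one stage? Where on the path does the transition state lie? How far has each of the two bonds at C9 come when the top is reached?

Two conventions come before any number. For the energies, barriers are counted from the minimum at the reactant end of the path; unless something else is named they are given in electronic energy, in the gas phase, at B3LYP-D3(BJ)/def2-SVP. For the electronic description, the bond orders are of Wiberg's kind, in the IAO basis and the charges are IAO charges.

On the shape of the profile, the path has a single stage.

The place to look on the way to the top is C9 and its two partners, C2 on the side it leaves and C1 on the side it goes to. In the calculation, 26% into the stretch of the path in which the bonds change, the electronic energy at B3LYP-D3(BJ)/def2-SVP in the gas phase stands at 36.9 kcal/mol above the minimum at the reactant end of the path; C1-C9 is 2.40 Å long (bond order 0.11), C9-C2 is 1.86 Å long (0.73).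

Next comes the top itself, and the question of its place. By the computed path, the transition state comes at 51% of the stretch of the path in which the bonds change, and judged by how far the bond changes have come, the transition state is central. How do the two bonds at C9 stand relative to each other there? The bond orders say that at the transition state, C1-C9 is less advanced than C9-C2.

The height of that top is the second part of the question. The path's own level yields a barrier in electronic energy above the minimum at the reactant end of the path at B3LYP-D3(BJ)/def2-SVP in the gas phase that comes to 46.9 kcal/mol. A single-point energy on the same geometries gives a barrier in electronic energy above the minimum at the reactant end of the path at ωB97M-V/def2-TZVP//B3LYP-D3(BJ)/def2-SVP in the gas phase that comes to 43.9 kcal/mol.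

What remains is the product end, where the same two distances around C9 are to be read again. There, 96% into the stretch of the path in which the bonds change, the electronic energy at B3LYP-D3(BJ)/def2-SVP in the gas phase stands at 18.0 kcal/mol above the minimum at the reactant end of the path; C1-C9 is 1.74 Å long (bond order 0.89), C9-C2 is 2.46 Å long (0.04).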